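The task is to take the step `ClC(Cl)=[C:2]([NH2+:5]c1ccc(Cl)cc1)[O-:7].[OH2:9]>>ClC(Cl)=[C:2]([NH:5]c1ccc(Cl)cc1)[OH:7].[OH2:9]` from its drawn structures to its transition state and its barrier. On the left, C2 carries O7, which has a formal negative charge, and N5, which has a formal positive charge. N5 also bears H5 and a chlorophenyl ring, and C2 is double-bonded to a carbon that holds two chlorine atoms. Partner A is `[O-:7][C:2]([NH2+:5]c1ccc(Cl)cc1)=C(Cl)Cl`, which bears C2, N5, O7 and H5, and partner B is `[OH2:9]`, which bears H9 and O9. The step drawn here, read from left to right, is a proton transfer step of an addition of a nitrogen nucleophile to a heterocumulene (the proton moves in the zwitterion over one relay molecule).

The right-hand side carries neither formal charge. There O7 bears the former H9, N5 no longer bears H5, and O9 bears the former H5 in place of H9. Two bonds form, H5-O9 and O7-H9, and two break, H5-N5 and O9-H9. Thus O9 takes one proton from N5 and hands another to O7. Do the two protons move on one path, or does the step break into separate stages? And how long are these four bonds at the saddle point?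

The saddle point shows H5-O9 at 1.18 Å and O7-H9 at 1.41 Å and H5-N5 at 1.35 Å and O9-H9 at 1.08 Å at the transition state. The two breaking bonds start from an H5-N5 distance of 1.05 Å at the reactant end of the path and an O9-H9 distance of 0.99 Å. The two forming bonds arrive at an H5-O9 distance of 0.97 Å at the product end of the path and an O7-H9 distance of 1.00 Å.

To compare the four bonds on one scale, by bond order is meant the Wiberg bond order in the IAO basis, by charge the IAO charge. How far has each one come? Around H5, H5-N5 has covered 48% of the way to its product bond order at the transition state, and H5-O9 has covered 49% of the way to its product bond order. Around H9, O9-H9 has covered 30% of the way to its product bond order, and O7-H9 has covered 30% of the way to its product bond order. Along the path O7-H9 and O9-H9 change together. At the transition state, H5-O9 is further along than O7-H9. The four forming and breaking bonds have made 39% of their change in bond order on average at the transition state, and the transition state is early. The path has a single stage, with a synchronicity of 0.85 at the transition state.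

Which partner gives up electrons on the way to this structure? Partner B has given up 0.15 e of charge at the transition state, and partner A has taken up 0.15 e of charge at the transition state.

What remains is the energy. Energies are given in electronic energy at B3LYP-D3(BJ)/ma-def2-SVP (with p functions on hydrogen) in a conductor-like polarizable continuum model of water, unless something else is named, and a barrier is counted from the complex of the two partners; the geometries were optimised in that medium too. How high is the step? The calculation gives a barrier of 6.9 kcal/mol in electronic energy above the complex of the two partners at B3LYP-D3(BJ)/ma-def2-SVP (with p functions on hydrogen) in a conductor-like polarizable continuum model of water. How much does each partner pay to be bent into its shape at the saddle point? The electronic distortion energy of partner A at B3LYP-D3(BJ)/ma-def2-SVP (with p functions on hydrogen) in a conductor-like polarizable continuum model of water, 28.4 kcal/mol, is larger than that of partner B, 6.5 kcal/mol. Opposite those costs stands an electronic interaction energy of -35.2 kcal/mol between the two distorted partners at the transition state at B3LYP-D3(BJ)/ma-def2-SVP (with p functions on hydrogen) in a conductor-like polarizable continuum model of water. And where does the step end? It closes with a reaction energy in electronic energy between the minima at the two ends of the path at B3LYP-D3(BJ)/ma-def2-SVP (with p functions on hydrogen) in a conductor-like polarizable continuum model of water that comes to -10.6 kcal/mol.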